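`CC[C@:6]1(c2ccccn2)[CH2:1][C:3](=O)[O:9]1`

C1-C3 and C6-O9 are the two bonds at stake in `CC[C@:6]1(c2ccccn2)[CH2:1][C:3](=O)[O:9]1>>CC[C:6](c1ccccn1)=[CH2:1].O=[C:3]=[O:9]`; both break. The reactant is a cyclic ester whose ring has four atoms: three carbons and one oxygen. Around that ring, the ring oxygen O9 links the carbonyl carbon C3 to C6, and the methylene carbon C1 stands between C3 and C6. C3 bears the carbonyl oxygen outside the ring and no other substituent. C6 is the one stereocentre of the reactant and carries two groups outside the ring: an ethyl group and a pyridine ring, joined through the ring carbon next to the pyridine nitrogen. C1 carries two hydrogens and no other group, and O9 carries none. No atom in the drawing bears a formal charge. C1-C6 rises to a double bond, which gives the alkene product a methylene end at C1 and makes C6 an alkene carbon. O9-C3 rises to a double bond, and C3, now bonded to its two oxygens alone, leaves as carbon dioxide.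

A card (a summary in numbers, counted over reactions of one class) of this reaction's class rests on 33 reactions that we have computed ourselves; each is, as drawn, a loss of carbon dioxide from a beta-lactone ([2+2] cycloreversion to an alkene); without exception they start from a 4,4-disubstituted, 3-substituted, 4-substituted or 3,3,4-trisubstituted beta-lactone. Measured from the minimum at the reactant end of the path, every barrier here is an electronic energy at ωB97M-V/def2-TZVP//B3LYP-D3(BJ)/def2-SVP in the gas phase. Half of the card's barriers lie under 41.7 kcal/mol, half over it; the middle eight tenths reach from 34.9 kcal/mol to 47.1 kcal/mol. The card checks itself: one member is left out and estimated by the median of the rest, and so each in turn; the mean miss is 3.9 kcal/mol, and for 21% of the members the estimate comes within two kcal/mol. Made without this reaction, the estimate is 41.7 kcal/mol. For this reaction the calculation gives a barrier of 40.1 kcal/mol. The range of eight in ten of the card's barriers has this one inside it. The estimate came out 1.6 kcal/mol too high, a miss smaller than the card's mean error of 3.9 kcal/mol. At the saddle point, for C1-C3 the card's middle eight tenths run from 1.68 Å to 1.75 Å, the card's estimate is 1.73 Å, the calculated length 1.70 Å; for C6-O9 the card's middle eight tenths run from 2.19 Å to 2.30 Å, the card's estimate is 2.22 Å, the calculated length 2.28 Å.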